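`COC(=O)[C:3]1=[C:8](C(C)(C)C)[CH2:1][C:9](=[O:2])[CH2:5]1`

A: How far does the computed barrier for my ring ketone differ from one level of theory to the next?

B: Let us begin with the groups around the reacting atoms. The ketone carbon C9 bears O2 and sits between the methylene carbons C1 and C5. C1 is joined to C8, which carries the tert-butyl group. C5 is joined to C3, which carries the methyl ester group. C3 and C8 share the ring double bond. The reaction as drawn is `COC(=O)[C:3]1=[C:8](C(C)(C)C)[CH2:1][C:9](=[O:2])[CH2:5]1>>COC(=O)[C:3]([C:8](C(C)(C)C)=[CH2:1])=[CH2:5].[C-:9]#[O+:2]`. C1-C9 and C5-C9 break, and C9 leaves with O2. C1-C8 rises to a double bond, C3-C5 rises to a double bond, C9-O2 rises to a triple bond, and C8-C3 drops to a single bond. The step drawn here, read from left to right, is a cheletropic loss of carbon monoxide from a cyclic ketone to a diene.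

Two questions are open. How high is the barrier at each level, and what separates the two sides of the step? The saddle point and the minima on both sides were optimised at B3LYP-D3(BJ)/def2-SVP, and every other level is a single point on those geometries. The level is B3LYP-D3(BJ)/def2-SVP in the gas phase and the energies are given in electronic energy, unless something else is named; a barrier is counted from the reactant at its lowest located minimum.

The optimisation itself gives a barrier in electronic energy above the reactant at its lowest located minimum at B3LYP-D3(BJ)/def2-SVP in the gas phase that comes to 58.0 kcal/mol. The first single point gives a barrier in electronic energy above the reactant at its lowest located minimum at B3LYP-D3(BJ)/6-31G(d)//B3LYP-D3(BJ)/def2-SVP in the gas phase that comes to 55.9 kcal/mol. Next comes a barrier in electronic energy above the reactant at its lowest located minimum at ωB97X-D/6-311+G(d,p)//B3LYP-D3(BJ)/def2-SVP in the gas phase that comes to 62.5 kcal/mol. The remaining single point gives a barrier in electronic energy above the reactant at its lowest located minimum at ωB97X-D/def2-TZVP//B3LYP-D3(BJ)/def2-SVP in the gas phase that comes to 62.0 kcal/mol.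

Now for the two sides of the step. The optimisation itself gives a reaction energy of 34.8 kcal/mol in electronic energy between the separate, relaxed molecules of the two sides at B3LYP-D3(BJ)/def2-SVP in the gas phase. The single points, in the same sequence, give a reaction energy of 34.2 kcal/mol in electronic energy between the separate, relaxed molecules of the two sides at B3LYP-D3(BJ)/6-31G(d)//B3LYP-D3(BJ)/def2-SVP in the gas phase. Then comes a reaction energy of 31.9 kcal/mol in electronic energy between the separate, relaxed molecules of the two sides at ωB97X-D/6-311+G(d,p)//B3LYP-D3(BJ)/def2-SVP in the gas phase. The remaining one gives a reaction energy of 31.1 kcal/mol in electronic energy between the separate, relaxed molecules of the two sides at ωB97X-D/def2-TZVP//B3LYP-D3(BJ)/def2-SVP in the gas phase.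

You asked how far the barriers differ, so let us set each single point beside the optimisation's own level. Going from B3LYP-D3(BJ)/def2-SVP to B3LYP-D3(BJ)/6-31G(d)//B3LYP-D3(BJ)/def2-SVP, in electronic energy in the gas phase, lowers the barrier, counted from the reactant at its lowest located minimum, by 2.1 kcal/mol. Then, going from B3LYP-D3(BJ)/def2-SVP to ωB97X-D/6-311+G(d,p)//B3LYP-D3(BJ)/def2-SVP, in electronic energy in the gas phase, raises the barrier, counted from the reactant at its lowest located minimum, by 4.5 kcal/mol. Finally, going from B3LYP-D3(BJ)/def2-SVP to ωB97X-D/def2-TZVP//B3LYP-D3(BJ)/def2-SVP, in electronic energy in the gas phase, raises the barrier, counted from the reactant at its lowest located minimum, by 4.0 kcal/mol.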